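The task is to trace the step `CCC/[C:9](C)=[S+:3]/[O-:2].FC(F)[C:5]#[CH:1]>>CCC[C@:9]1(C)[S:3][O:2][CH:1]=[C:5]1C(F)F` along its path from the reactant end to the product end and to state the height of its barrier.

The bonds to be made are C9-C5 and O2-C1. C9-S3 drops to a single bond. C5-C1, drawn as a triple bond in the alkyne, is a double bond in the product. In the sulfine, C9 carries a propyl group and a methyl group and is doubly bonded to S3; S3 bears a formal positive charge and O2 a formal negative charge. In the alkyne, C5 carries the difluoromethyl group and C1 carries a hydrogen.

The product holds a ring of five atoms, running C9, S3, O2, C1, C5 and back to C9. Three of these atoms, C9, S3 and O2, come from the sulfine, and C5 and C1 come from the alkyne. In the ring, O2 is bonded to S3 and to C1, and C9 is bonded to S3 and to C5. The methyl and propyl groups stay on C9, now a ring carbon, the difluoromethyl group stays on C5, and the hydrogen stays on C1. The formal charges on S3 and O2 are gone in the product as drawn.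

As drawn, from left to right, this step is a 1,3-dipolar cycloaddition of a sulfine (a thiocarbonyl oxide) to an alkyne.

Unless something else is named, an energy here is an electronic energy at B3LYP-D3(BJ)/def2-SVP in the gas phase, and a barrier is counted from the complex of the two partners. Bond orders are Wiberg bond orders in the IAO basis.

Look at C9 with C5 and O2 with C1: 24% into the stretch of the path in which the bonds change, the electronic energy at B3LYP-D3(BJ)/def2-SVP in the gas phase stands at 17.4 kcal/mol above the complex of the two partners; C9-C5 is 2.55 Å long (bond order 0.13), O2-C1 is 2.16 Å long (0.21).

Where does the transition state lie? The transition state comes at 38% of the stretch of the path in which the bonds change, and judged by how far the bond changes have come, the transition state is early.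

How high is that point? The calculation gives a barrier of 19.8 kcal/mol in electronic energy above the complex of the two partners at B3LYP-D3(BJ)/def2-SVP in the gas phase. Beside it stands a barrier of 27.3 kcal/mol in electronic energy above the complex of the two partners at ωB97M-V/def2-TZVP//B3LYP-D3(BJ)/def2-SVP in the gas phase.

Does the path run in one stage or in several? The path runs in one stage.

Do the two new bonds change together or one after the other? C9-C5 is half changed at 53% of the stretch of the path in which the bonds change, and O2-C1 is half changed at 48% of that stretch.

Look again at C9-C5 and O2-C1: 96% into the stretch of the path in which the bonds change, the electronic energy at B3LYP-D3(BJ)/def2-SVP in the gas phase stands at 31.5 kcal/mol below the complex of the two partners; C9-C5 is 1.71 Å long (bond order 0.91), O2-C1 is 1.38 Å long (1.06). The point at 96% of that stretch is not the path's end: its energy stands 24.0 kcal/mol above the minimum at the product end of the path. The step has a reaction energy in electronic energy between the minima at the two ends of the path at B3LYP-D3(BJ)/def2-SVP in the gas phase that comes to -55.5 kcal/mol. Oxidised sulfur needs a larger basis than def2-SVP. This step's reaction energy is better taken from ωB97M-V/def2-TZVP, which on the same geometries gives -46.4 kcal/mol.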